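In `N[N:1]([CH:4]=[O:7])[C:8](=O)O>>N/[N:1]=[CH:4]/[O:7][C:8](=O)O`, the bond to be made is C8-O7 and the bond to be broken is N1-C8. The steps of one class all share one pattern of changing bonds between the same elements; in this step a carbon-oxygen bond forms, a carbon-nitrogen bond breaks, a carbon-nitrogen single bond becomes a double bond and a carbon-oxygen double bond becomes a single bond; the members are steps that start from one molecule, taken from two public data sets and computed anew. The class takes in which changing bonds share an atom and leaves out all else in a structure; in size the members go up to 10 non-hydrogen atoms. The reactant is an open-chain hydrazine derivative. Its nitrogen N1 holds three single bonds: one to an amino group, one to the formyl carbon C4 and one to the carboxyl carbon C8. C4 bears a hydrogen atom and is double-bonded to O7. C8 bears a carbonyl oxygen and a hydroxyl group, and N1 is its third bonding partner. Read along the bonds, the reacting atoms form the chain O7, C4, N1, C8, with C4 and N1 as its two inner atoms. The new C8-O7 bond joins the two ends of this chain, and N1-C8 is lost. At the saddle point, N1, C4, O7 and C8 form a ring of four atoms. N1-C4 rises to a double bond, and C4-O7 drops to a single bond. The product is again an open chain. Its new features are the double bond between N1 and C4, with C4 now bearing O7 as a single-bonded oxygen, and the link through O7 to C8.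
Gas phase, electronic energies, barriers from the minimum at the reactant end of the path; the geometries come from B3LYP-D3(BJ)/def2-SVP. 54.1 kcal/mol at B3LYP/def2-SVP, 54.7 kcal/mol at B3LYP-D3(BJ)/def2-SVP: this step's barrier moves by +0.6 kcal/mol between the two. For that change the class's median is +0.3 kcal/mol over 122 steps computed alike; eight of ten lie between -0.5 kcal/mol and +1.0 kcal/mol; this step lies inside that span. In the median the class hardly moves, by +0.3 kcal/mol: what matters is the allowance; for a next step computed alike expect the barrier at B3LYP-D3(BJ)/def2-SVP within 0.8 kcal/mol of its barrier at B3LYP/def2-SVP plus the class's median: the sum lay that near in eight of ten or more of the steps counted. Left as it stands, this step's 54.1 kcal/mol at B3LYP/def2-SVP lies 0.6 kcal/mol from its barrier at B3LYP-D3(BJ)/def2-SVP; once the median is added the distance is 0.3 kcal/mol (the sum: 54.4 kcal/mol): within the allowance. This step is itself among the 122 steps counted.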